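`CC(C)/[CH:9]=[S+:5]/[O-:8].C[C:7](C1CC1)=[CH2:4]>>CC(C)[C@H:9]1[S:5][O:8][C@:7](C)(C2CC2)[CH2:4]1`

`CC(C)/[CH:9]=[S+:5]/[O-:8].C[C:7](c1ccco1)=[CH2:4]>>CC(C)[C@@H:9]1[S:5][O:8][C@@:7](C)(c2ccco2)[CH2:4]1`

The two reactions drawn here belong to one class: read from left to right, each is a 1,3-dipolar cycloaddition of a sulfine (a thiocarbonyl oxide) to an alkene.

A single group separates the two structures: on C7, an atom of the alkene that gains a bond in the reaction, the cyclopropyl member carries a cyclopropyl group, a three-membered carbon ring, and the 2-furyl member carries a 2-furyl group, a five-membered furan ring joined through the carbon next to its ring oxygen. The dipole in both is the same sulfine: C9 bears an isopropyl group and a hydrogen and is double-bonded to S5, which has a formal positive charge, and S5 is joined to O8, which has a formal negative charge. In each alkene a methylene end, C4, is double-bonded to C7, which also bears a methyl group. In both reactions two bonds form, C9-C4 and O8-C7; C9-S5 drops to a single bond, and C4-C7 drops to a single bond. No bond inside the cyclopropyl ring or the furan ring is drawn as changing. Each product is a neutral five-membered ring running through C9, S5, O8, C7 and C4, in which sulfur and oxygen are neighbours and C7 holds four bonds to atoms other than hydrogen.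

Which barrier is the lower is said only for gaps over 1.0 kcal/mol; the geometries come from the gas phase for both media; the two barriers have the same kind of zero: the separated molecules; all barriers here are electronic energies from one level, B3LYP-D3(BJ)/def2-SVP. The barriers in the gas phase are 6.0 kcal/mol for the cyclopropyl member and 5.6 kcal/mol for the 2-furyl member; with 0.4 kcal/mol between the two, the barriers are too close to call. The cyclopropyl member comes to a barrier of 7.1 kcal/mol in a conductor-like polarizable continuum model of acetonitrile, the 2-furyl member to one of 5.6 kcal/mol: the two lie 1.5 kcal/mol apart, and the 2-furyl member has the lower barrier. Set against the gas phase, the conductor-like model of acetonitrile moves the cyclopropyl member's barrier by +1.1 kcal/mol and the 2-furyl member's by 0.0 kcal/mol; the gap between the two, counted as the 2-furyl member's barrier less the cyclopropyl member's, changes from -0.4 kcal/mol to -1.5 kcal/mol, by 1.1 kcal/mol. Across 436 counted pairs of 356 reactions in this class, a single barrier moves by a median of 2.2 kcal/mol, the gap of a pair by a median of 0.7 kcal/mol, signs left aside; eight of ten gaps stay within 1.1 kcal/mol; among the 297 pairs with a called gap in the gas phase the order is the same in the conductor-like model of acetonitrile for 252, the other way round for none and too close to call for 45; this pair is among those counted. When a further pair of the class is taken up, take the gap in the gas phase as the estimate of the gap in the conductor-like model of acetonitrile, usually to within 1.1 kcal/mol; the barriers themselves move at least twice as far: 2.2 kcal/mol in the median against 0.7 kcal/mol; none of these numbers says how accurate the continuum model is. Worked on this pair: a move of 1.1 kcal/mol, within the allowance of 1.1 kcal/mol; too close to call in the gas phase, the pair's order is called in the conductor-like model of acetonitrile: the 2-furyl member has the lower barrier.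

How often such an estimate holds was counted on some computed cases of the class; for further cases it may hold less often.

Each member's transition state is the endo one; the exo paths are not compared here. Endo and exo go by the alkene's methyl group here, and not by the group that is varied. Oxidised sulfur needs a larger basis than def2-SVP. B3LYP-D3(BJ)/def2-SVP puts the gas-phase barriers too low: on the same geometries ωB97M-V/def2-TZVP gives 16.5 kcal/mol for the cyclopropyl member and 16.9 kcal/mol for the 2-furyl member.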